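`C[CH2:4]C.C[C-:6]=[N+:8]=[N:2]O`

Two methyl groups sit on C4 of the alkane, while the other molecule has a methyl group on C6 and a hydroxyl group on N2: `C[CH2:4]C.C[C-:6]=[N+:8]=[N:2]O>>C/[C:6](=[N:8]/[NH:2]O)[CH:4](C)C`. A carbon-carbon bond forms, a hydrogen-nitrogen bond forms, a carbon-hydrogen bond breaks and a nitrogen-nitrogen double bond becomes a single bond: this pattern the step shares with the other members of its class, steps that start from two molecules, all from a public data set, all recomputed at one level. The sorting looks at the changing bonds and at which of them share an atom, at nothing beyond in the molecules; the members hold up to 9 non-hydrogen atoms.

One molecule is propane, and its reacting carbon is the middle one, C4, which carries two hydrogens, H4 among them. The other is an open chain of five heavy atoms: the methyl group, C6, N8, N2 and the hydroxyl oxygen. C6 is doubly bonded to N8, and N8 is doubly bonded to N2. As drawn, C6 has a formal negative charge and N8 a formal positive charge. N8 carries nothing beyond its two neighbours in the chain, and N2 carries no hydrogen of its own. In this step C4-C6 forms, joining the two molecules. C4-H4 breaks, and H4 goes to the nitrogen at the far end of the old double bond, where N2-H4 forms. N2-N8 drops to a single bond. In the product C4 bears C6 in place of H4, C6 bears an isopropyl group beside its methyl group, N2 bears the former H4 beside its hydroxyl group, and the formal charges on C6 and N8 are gone.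

In this class two molecules meet at the saddle point; level, geometries and harmonic frequencies: B3LYP-D3(BJ)/def2-SVP, gas phase; both barriers count from the separated molecules. A barrier with zero-point energy is the electronic barrier plus the change in the energy that vibrations retain at absolute zero. With zero-point energy the barrier of this step reads 35.9 kcal/mol, in electronic energy 37.5 kcal/mol: they differ by the correction, -1.6 kcal/mol. 36 steps of the class are counted: their median correction is -1.1 kcal/mol, and four of five run from -2.0 kcal/mol to -0.4 kcal/mol; this step's correction lies inside that range. The rule to carry over: electronic barrier less 1.1 kcal/mol gives the barrier with zero-point energy, within 0.9 kcal/mol for at least four in five counted steps. For this step the median correction gives 36.4 kcal/mol, the computed barrier 35.9 kcal/mol: a gap of 0.5 kcal/mol, inside the margin.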